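Notes to self on one step, drawing first: `C[CH:7]=[CH2:4].C[N:3](C)[CH:6](C)[NH2:8]>>C[CH:7]([CH3:4])[N:3](C)C.[H]/[N:8]=[CH:6]\C`.

Groups before anything else. C7 carries a methyl group and a hydrogen, and it is double-bonded to C4, the methylene end of the alkene. In the other molecule everything hangs on C6, which carries a methyl group, a hydrogen, N3 and N8. N3 is a dimethylamino nitrogen with no hydrogen on it. N8 is an amino nitrogen, and H8 is one of its two hydrogens. The atoms C4, H8, N8, C6, N3 and C7 make up the ring of six atoms at the transition state.

What has to happen can be read straight off the two sides. C4-H8 forms and C7-N3 forms. H8-N8 breaks and N3-C6 breaks. C6-N8 rises to a double bond, which gives the imine, and C7-C4 drops to a single bond. So two bonds form and two break in the same step.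

Here is what a forecaster expected from the structures alone. The forecaster reasoned that the alkene would act as a base toward the departing H8, with positive character building on C7. C7 should then draw in the lone pair of N3 and N3-C6 should lengthen. The forecaster thought the transfer of H8 would be the difficult part, since the hydrogen on N8 should be only weakly acidic and the alkene should be only weakly basic. The forecaster expected H8-N8 to change ahead of C7-N3. The forecaster pictured one transition state and then a distinct second phase in which N3 would swing from C6 to C7. That would make a path in two stages. The forecaster argued that the barrier would have to pay for an alkene with no activation, a strong H8-N8 bond, pyramidalized alkene carbons and a nitrogen leaving a saturated carbon. The forecaster judged that the gain from adding the amine across the alkene would offset the cost of splitting the starting molecule, so the transition state should lie near the middle of the path.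

Now the calculation. For these notes, energies are given in electronic energy at B3LYP-D3(BJ)/def2-SVP in the gas phase, unless something else is named, and a barrier is counted from the complex of the two partners. Also, by bond order is meant the Wiberg bond order in the IAO basis, by charge the IAO charge.

Look at four distances: the two contacts that must close and the two bonds that must open. At 1% of the stretch of the path in which the bonds change the electronic energy at B3LYP-D3(BJ)/def2-SVP in the gas phase is 20.2 kcal/mol above the complex of the two partners, with C4-H8 at 2.08 Å (bond order 0.03), C7-N3 at 2.24 Å (0.13), H8-N8 at 1.02 Å (0.88), N3-C6 at 1.50 Å (0.92).

Where on the stretch does the transition state lie? The transition state lies at 46% of the stretch of the path in which the bonds change. Which bond has come the furthest there? At the transition state, C4-H8 is less advanced than C7-N3. At the transition state, N3-C6 is less advanced than C7-N3. The blind forecast that the transition state would be central holds: judged by how far the bond changes have come, the transition state is central.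

How high does that point stand? In the calculation the climb comes out as a 50.5 kcal/mol barrier in electronic energy above the complex of the two partners at B3LYP-D3(BJ)/def2-SVP in the gas phase. Beside it stands a 52.3 kcal/mol barrier in electronic energy above the complex of the two partners at ωB97M-V/def2-TZVP//B3LYP-D3(BJ)/def2-SVP in the gas phase. The blind forecast of 44.0 kcal/mol for the barrier in electronic energy above the complex of the two partners at B3LYP-D3(BJ)/def2-SVP in the gas phase was 6.5 kcal/mol too low.

Next, the bonds in pairs. How do the two bonds at H8 change against each other? Along the path H8-N8 and C4-H8 change together. C4-H8 is half changed at 49% of the stretch of the path in which the bonds change, and H8-N8 is half changed at 49% of that stretch. And the two bonds at N3? Along the path C7-N3 changes before N3-C6. C7-N3 is half changed at 32% of the stretch of the path in which the bonds change, and N3-C6 is half changed at 56% of that stretch. That leaves the pair that mixes the two sets of bonds. The blind forecast that H8-N8 would change before C7-N3 along the path has the numbers leaning against it: they put C7-N3 ahead, though not by enough on every measure for a firm call. As for the shape of the path, the forecast that the path would run in two stages does not hold: the path has a single stage.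

Then the far side of the stretch, with the same four bonds to read. At 99% of the stretch of the path in which the bonds change the electronic energy at B3LYP-D3(BJ)/def2-SVP in the gas phase is 8.3 kcal/mol above the complex of the two partners, with C4-H8 at 1.10 Å (bond order 0.90), C7-N3 at 1.48 Å (0.97), H8-N8 at 1.97 Å (0.05), N3-C6 at 2.34 Å (0.11). The point at 99% of that stretch is not the path's end: its energy stands 11.9 kcal/mol above the minimum at the product end of the path. The calculation gives a reaction energy of -3.6 kcal/mol in electronic energy between the minima at the two ends of the path at B3LYP-D3(BJ)/def2-SVP in the gas phase.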